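`C[C:3](C)=[N+:4]([O-])[O-].C1CC1[CH:5]=[O:6]`

Let us take this slowly at the board. One new bond has to be made, C3-C5. In the same step C3-N4 drops to a single bond and C5-O6 drops to a single bond. The whole change, written out with its labels, is `C[C:3](C)=[N+:4]([O-])[O-].C1CC1[CH:5]=[O:6]>>C[C:3](C)([N+:4](=O)[O-])[C@H:5](C1CC1)[O-:6]`. The step drawn here, read from left to right, is an addition of a nitronate to an aldehyde, the carbon-carbon step of the Henry reaction.

On the left stands `C[C:3](C)=[N+:4]([O-])[O-]`. In it C3 carries two methyl groups and a double bond to N4. N4 bears a positive formal charge and two oxygens, each with a negative formal charge, so this species as a whole is an anion. Beside it stands `[O:6]=[CH:5]C1CC1`. There C5 carries a hydrogen, a double bond to O6 and a ring. That ring is made of three carbon atoms.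

On the right, C3 holds four single bonds: to the two methyl groups, to N4 and to C5. N4 keeps its two oxygens, one now drawn with a double bond and one with a negative formal charge. O6 carries a negative formal charge of its own, and C5 holds a hydrogen, the ring, C3 and O6. The net charge on the right of the arrow equals the net charge on the left.

Before we walk anything, we fix our terms on the corner of the board. By bond order is meant the Wiberg bond order in the IAO basis, by charge the IAO charge. The level is B3LYP-D3(BJ)/ma-def2-SVP (with p functions on hydrogen) in a conductor-like polarizable continuum model of dimethyl sulfoxide, the energies are given in electronic energy and a barrier is counted from the complex of the two partners, unless something else is named; the geometries were optimised in that medium too.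

The path runs in one stage. We walk it from the reactant end, with our eyes on C3 and C5. Once 3% of the stretch of the path in which the bonds change lies behind, the electronic energy at B3LYP-D3(BJ)/ma-def2-SVP (with p functions on hydrogen) in a conductor-like polarizable continuum model of dimethyl sulfoxide has come to 1.4 kcal/mol above the complex of the two partners; C3-C5 measures 2.68 Å (bond order 0.06).

Where along that stretch does C3-C5 reach the middle of its change? C3-C5 reaches half of its change at 71% of the stretch of the path in which the bonds change.

Where does the transition state lie? The transition state lies at 79% of that stretch.

How far has the bond change come there? Judged by how far the bond change has come at the transition state, 64% (under 40% early, over 60% late), the transition state is late; the per cent of the stretch says where it lies on the way, which is another measure.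

How high is the transition state? The calculation puts it at a barrier of 8.3 kcal/mol above the complex of the two partners, in electronic energy at B3LYP-D3(BJ)/ma-def2-SVP (with p functions on hydrogen) in a conductor-like polarizable continuum model of dimethyl sulfoxide. Beside it we write a barrier of 8.6 kcal/mol above the complex of the two partners, in electronic energy at ωB97M-V/def2-TZVP//B3LYP-D3(BJ)/ma-def2-SVP (with p functions on hydrogen) in a conductor-like polarizable continuum model of dimethyl sulfoxide.

Back to C3 and C5 at the transition state: once 79% of the stretch of the path in which the bonds change lies behind, the electronic energy at B3LYP-D3(BJ)/ma-def2-SVP (with p functions on hydrogen) in a conductor-like polarizable continuum model of dimethyl sulfoxide has come to 8.3 kcal/mol above the complex of the two partners; C3-C5 measures 1.94 Å (bond order 0.52). The calculation arrives at a reaction energy of 6.6 kcal/mol between the minima at the two ends of the path, in electronic energy at B3LYP-D3(BJ)/ma-def2-SVP (with p functions on hydrogen) in a conductor-like polarizable continuum model of dimethyl sulfoxide.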